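Bonds to make in `C=C[C:3]#[N+:4][O-:2].CC[C:7](C(F)F)=[O:1]>>C=C[C:3]1=[N:4][O:2][C@:7](CC)(C(F)F)[O:1]1`: C3-O1, joining the carbon of the nitrile oxide to the carbonyl oxygen of the ketone, and O2-C7, joining the oxygen of the nitrile oxide to the carbonyl carbon; no bond breaks outright. The step drawn here, read from left to right, is a 1,3-dipolar cycloaddition of a nitrile oxide to a carbonyl group. The nitrile oxide `C=C[C:3]#[N+:4][O-:2]` has C3 triple-bonded to N4 and N4 bonded to O2, with a formal positive charge on N4 and a formal negative charge on O2. C3 also carries a vinyl group. The ketone `CC[C:7](=[O:1])C(F)F` has O1 double-bonded to C7, and C7 bears an ethyl group and a difluoromethyl group. The product `C=C[C:3]1=[N:4][O:2][C@:7](CC)(C(F)F)[O:1]1` is one neutral molecule built on a five-membered ring that runs C3, N4, O2, C7, O1 and back to C3, with two oxygens and one nitrogen among its members. In that ring C3-N4 is drawn as a double bond, and O1-C7 drops to a single bond. The formal charges on N4 and O2 are gone. C7 is bonded to three atoms in the ketone and to four in the product: O1, O2, the ethyl carbon and the difluoromethyl carbon. The drawing gives C7 a defined configuration.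

One set of geometries, optimised at B3LYP-D3(BJ)/def2-SVP, serves both levels; all energies are electronic energies in the gas phase; a reaction energy is the difference between the separate, relaxed molecules of the two sides. This step's reaction energy reads -36.1 kcal/mol at B3LYP-D3(BJ)/def2-SVP and -31.2 kcal/mol at B3LYP-D3(BJ)/def2-TZVP, a shift of +4.9 kcal/mol. Within the class, over 75 counted steps, shifts run from +2.8 kcal/mol to +4.9 kcal/mol in eight cases of ten, with a median of +3.9 kcal/mol; this step, one of those counted, lies at the upper end of that span. For a further step of this class, the estimate of the reaction energy at B3LYP-D3(BJ)/def2-TZVP is the value at B3LYP-D3(BJ)/def2-SVP plus 3.9 kcal/mol, allowing 1.1 kcal/mol, that span's farthest reach from its median; it is the shift's spread that the margin measures: how near either level comes to the true value is another matter. Worked on this step, -36.1 kcal/mol plus 3.9 kcal/mol makes -32.2 kcal/mol, against -31.2 kcal/mol at B3LYP-D3(BJ)/def2-TZVP, a gap of 1.0 kcal/mol, inside the margin; if the 3.9 kcal/mol is left out, the gap comes to 4.9 kcal/mol. This step's reaction energy is better taken from ωB97M-V/def2-TZVP, which on the same geometries gives -43.3 kcal/mol.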